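The dipole `[CH2-:4]/[N+:5](C)=[CH:1]\CC` carries an ethyl group on C1, a methyl group on N5 and a bare methylene end at C4. Its partner in the cyanomethyl member is the alkene `C/C=C/CC#N`, and in the trifluoromethoxy member it is the alkene `C/C=C/OC(F)(F)F`. The cyanomethyl reaction is drawn as `CC/[CH:1]=[N+:5](/C)[CH2-:4].C/[CH:3]=[CH:9]/CC#N>>CC[C@H:1]1[N:5](C)[CH2:4][C@H:9](CC#N)[C@H:3]1C`. In both members C1-C3 and C4-C9 form, while C1-N5 and C3-C9, drawn double in the reactants, each drop to a single bond. C3 bears a methyl group in both alkenes. The one change stands on C9, an atom that gains a bond: a cyanomethyl group puts the cyano group one carbon away from C9, and a trifluoromethoxy group bonds its oxygen directly to C9.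

The forecaster reasoned that the dipole would supply the filled orbital and that the barrier would depend chiefly on how low the alkene's empty orbital lay. It argued that the cyano group could act only by induction, pulling density out of the alkene and lowering that orbital slightly. The forecaster thought that a lone pair on the oxygen would donate into the double bond and raise the empty orbital. It assumed that the trifluoromethyl group would blunt this donation and add strong withdrawal through the sigma bonds. The forecaster judged that the remaining donation would still outweigh the inductive pull. The forecaster expected the cyanomethyl member to show the lower barrier by a small margin.

Energies are given in electronic energy at ωB97M-V/def2-TZVP//B3LYP-D3(BJ)/def2-SVP in the gas phase and a barrier is counted from the separated molecules, unless something else is named. On the order of the two members, the blind forecast that the cyanomethyl member would have the lower barrier does not hold: the barrier in electronic energy above the separated molecules at ωB97M-V/def2-TZVP//B3LYP-D3(BJ)/def2-SVP in the gas phase for the cyanomethyl member, 3.5 kcal/mol, is higher than that for the trifluoromethoxy member, 2.4 kcal/mol. The blind forecast of 1.5 kcal/mol for the gap by which the cyanomethyl member would lie below the other, both barriers taken in electronic energy above the separated molecules at ωB97M-V/def2-TZVP//B3LYP-D3(BJ)/def2-SVP in the gas phase, came out 2.6 kcal/mol too large. As one difference, the barrier in electronic energy above the separated molecules at ωB97M-V/def2-TZVP//B3LYP-D3(BJ)/def2-SVP in the gas phase of the cyanomethyl member lies 1.1 kcal/mol above that of the trifluoromethoxy member.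

For the transition states, bond orders are Wiberg bond orders in the IAO basis and charges are IAO charges, at B3LYP-D3(BJ)/def2-SVP. The change stands on C9. The bond to ask about next is C4-C9. C4-C9 at the transition state of the trifluoromethoxy member, 2.40 Å, is shorter than that bond at the transition state of the cyanomethyl member, 2.45 Å. The other new bond, C1-C3, forms at C3, the carbon next to C9. C1-C3 at the transition state of the trifluoromethoxy member, 2.57 Å, is longer than that bond at the transition state of the cyanomethyl member, 2.53 Å. Within each member, the two distances compare as follows: C4-C9 at the transition state of the trifluoromethoxy member, 2.40 Å, is shorter than C1-C3, 2.57 Å, and C4-C9 at the transition state of the cyanomethyl member, 2.45 Å, is shorter than C1-C3, 2.53 Å. Measured as progress, at the transition state of the trifluoromethoxy member, C4-C9 and C1-C3 are about equally far along, and at the transition state of the cyanomethyl member, C4-C9 and C1-C3 are about equally far along. Along the whole path, the transition state is early in both members. On the atom that carries the change, the charge on C9 at the transition state of the trifluoromethoxy member, -0.01 e, is more positive than that at the transition state of the cyanomethyl member, -0.18 e. Elsewhere in the reacting ring, the two members are about the same in the charge on C1, the charge on C4 and the charge on C3, all at the transition state.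

The step ends at the ring products `CC[C@@H]1[C@H](C)[C@@H](CC#N)CN1C` and `CC[C@H]1[C@@H](C)[C@H](OC(F)(F)F)CN1C`, and the reaction energy in electronic energy between the separate, relaxed molecules of the two sides at ωB97M-V/def2-TZVP//B3LYP-D3(BJ)/def2-SVP in the gas phase for the trifluoromethoxy member, -73.3 kcal/mol, is lower than that for the cyanomethyl member, -71.3 kcal/mol. One further comparison comes from the method used for the geometries: the barrier in electronic energy above the separated molecules at B3LYP-D3(BJ)/def2-SVP in the gas phase for the trifluoromethoxy member, -1.4 kcal/mol, and that for the cyanomethyl member, -1.0 kcal/mol, are about the same.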